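I look at `Fc1ccc([N:1]=[N+:9]=[N-:7])cc1.CC(=O)OC[C:3]#[C:8]C>>CC(=O)OC[c:3]1[n:7][n:9][n:1](-c2ccc(F)cc2)[c:8]1C` and read the groups first. N1 carries the aryl ring, and the fluorine stands para to N1 on that ring. N7 is the free end of the azide, and N9 sits between N7 and N1. C8 carries a methyl group. C3 carries a methylene group, and that methylene holds the ester oxygen. Two bonds form: N1-C8 and N7-C3. The product ring has five atoms: N1, N9, N7, C3 and C8.

As drawn, from left to right, this step is a 1,3-dipolar cycloaddition of an azide to an alkyne.

What would one expect from these structures, before any number? The forecaster reasoned that the azide must bend and the alkyne must distort before the new bonds pay back. The forecaster judged the fluorine too remote to change that picture. It thought the ester would exert only a mild pull on the alkyne. It expected the two alkyne substituents to add distortion, giving a barrier above that of a terminal alkyne. The forecaster expected a release of energy from two pi bonds traded for two new sigma bonds. It expected the new ring and the end of the cumulated azide to add to that.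

Now I need a kind of energy and a zero. What follows is electronic energy at ωB97M-V/def2-TZVP on geometries from B3LYP-D3(BJ)/def2-SVP in the gas phase, with each barrier counted from the separated molecules, wherever nothing else is named. I start with the bare climb, and the calculation finds a barrier of 19.0 kcal/mol above the separated molecules, in electronic energy at ωB97M-V/def2-TZVP//B3LYP-D3(BJ)/def2-SVP in the gas phase. As to the height, the blind forecast of 24.0 kcal/mol for the barrier in electronic energy above the separated molecules at ωB97M-V/def2-TZVP//B3LYP-D3(BJ)/def2-SVP in the gas phase proved 5.0 kcal/mol too high.

I go through the kinds of energy one by one. Zero-point energy comes next, and I write a barrier of 19.6 kcal/mol above the separated molecules, in electronic energy with zero-point energy at ωB97M-V/def2-TZVP//B3LYP-D3(BJ)/def2-SVP in the gas phase. For enthalpy I note a barrier of 19.3 kcal/mol above the separated molecules, in enthalpy at ωB97M-V/def2-TZVP//B3LYP-D3(BJ)/def2-SVP in the gas phase. Then I turn to free energy, where I have a barrier of 32.8 kcal/mol above the separated molecules, in free energy (harmonic, 1 atm) at ωB97M-V/def2-TZVP//B3LYP-D3(BJ)/def2-SVP in the gas phase. Treating the low modes differently gives a barrier of 33.8 kcal/mol above the separated molecules, in free energy (low modes after Grimme, 1 atm) at ωB97M-V/def2-TZVP//B3LYP-D3(BJ)/def2-SVP in the gas phase.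

One choice remains. The standard state of a free energy names the reference concentration of each species; for dissolved species that is a fixed molar concentration, where a gas uses a fixed pressure. I switch to that reference and take a barrier of 30.9 kcal/mol above the separated molecules, in free energy (harmonic, 1 M) at ωB97M-V/def2-TZVP//B3LYP-D3(BJ)/def2-SVP in the gas phase. With the low modes treated as before, I take a barrier of 31.9 kcal/mol above the separated molecules, in free energy (low modes after Grimme, 1 M) at ωB97M-V/def2-TZVP//B3LYP-D3(BJ)/def2-SVP in the gas phase.

Next I move the zero. The two partners can meet first, so I also count from their complex. That start gives a barrier of 25.1 kcal/mol above the complex of the two partners, in electronic energy at ωB97M-V/def2-TZVP//B3LYP-D3(BJ)/def2-SVP in the gas phase. In free energy I write a barrier of 25.8 kcal/mol above the complex of the two partners, in free energy (low modes after Grimme, 1 atm) at ωB97M-V/def2-TZVP//B3LYP-D3(BJ)/def2-SVP in the gas phase.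

Last comes where the step leads. The path ends with a -66.2 kcal/mol reaction energy between the minima at the two ends of the path, in electronic energy at ωB97M-V/def2-TZVP//B3LYP-D3(BJ)/def2-SVP in the gas phase. I also note a -62.9 kcal/mol reaction energy between the minima at the two ends of the path, in electronic energy at B3LYP-D3(BJ)/def2-SVP in the gas phase. The free molecules give a -74.6 kcal/mol reaction energy between the separate, relaxed molecules of the two sides, in electronic energy at ωB97M-V/def2-TZVP//B3LYP-D3(BJ)/def2-SVP in the gas phase. The blind forecast of -61.0 kcal/mol for the reaction energy in electronic energy between the separate, relaxed molecules of the two sides at ωB97M-V/def2-TZVP//B3LYP-D3(BJ)/def2-SVP in the gas phase proved 13.6 kcal/mol too high.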